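`c1ccc(O[C:7](/[CH:1]=[CH:9]\[CH:3]=[CH2:4])=[CH2:5])cc1`

The bonds to account for are C4-C5, which has to be made, and C7-C5, C1-C7, C9-C1, C3-C9 and C4-C3, whose orders have to change, in this reaction: `c1ccc(O[C:7](/[CH:1]=[CH:9]\[CH:3]=[CH2:4])=[CH2:5])cc1>>c1ccc(O[C:7]2=[CH:1][CH:9]=[CH:3][CH2:4][CH2:5]2)cc1`. The step drawn here, read from left to right, is a 6 pi electrocyclic ring closure. No bond has to be broken outright: every link of the carbon skeleton in the reactant is still there in the product.

The reactant is an open chain of six carbons, read in the order C5, C7, C1, C9, C3, C4, with double bonds drawn at C7-C5, C9-C1 and C4-C3. The middle double bond, C9-C1, is drawn cis, with C7 and C3 on the same side of it. C4 and C5 are the two methylene ends of the chain, each with two hydrogens. C1, C9 and C3 carry one hydrogen each. C7 carries no hydrogen; it bears the phenoxy group through oxygen, and that is the one substituent on the chain. The benzene ring of this group is drawn the same on both sides, and the carbon-oxygen bond at C7 is a single bond on both sides.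

C4-C5 forms and joins the two ends of the chain. C7-C5, C9-C1 and C4-C3 each drop to a single bond. C1-C7 and C3-C9 each rise to a double bond. What is new in the product is a six-membered carbon ring, a cyclohexadiene, with C4 and C5 as neighbouring methylene groups and the phenoxy group on C7, now a doubly bonded ring carbon.

Barriers from the reactant at its lowest located minimum, in electronic energy, in the gas phase, on geometries optimised at B3LYP-D3(BJ)/def2-SVP. At M06-2X/def2-TZVP this step's barrier is 29.5 kcal/mol, at ωB97M-V/def2-TZVP 29.3 kcal/mol: a move by -0.2 kcal/mol. The 171 steps of its class computed alike show -0.4 kcal/mol in the median for that change, eight of ten between -1.0 kcal/mol and +0.2 kcal/mol: this step lies inside that span. Between M06-2X/def2-TZVP and ωB97M-V/def2-TZVP the class's median move is small, -0.4 kcal/mol: on a next step of this class computed alike it is the allowance that counts: 0.6 kcal/mol around the barrier at M06-2X/def2-TZVP with the median added, as in eight of ten or more of these steps. Held against this step: the sum, 29.1 kcal/mol, lies 0.2 kcal/mol from the barrier at ωB97M-V/def2-TZVP, 29.3 kcal/mol: inside the allowance.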